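`COc1ccc([CH:2]=[N+:8]=[N-:4])cc1.FC(F)(F)OC[C:5]#[CH:9]`

What sits on the reacting atoms? C2 carries one hydrogen and a para-methoxyphenyl ring, and it is bonded to N8, which is bonded to the end nitrogen N4. On the other partner, C9 carries a hydrogen, while C5 carries a methylene group that bears the trifluoromethoxy group. The reaction as drawn is `COc1ccc([CH:2]=[N+:8]=[N-:4])cc1.FC(F)(F)OC[C:5]#[CH:9]>>COc1ccc([C@@H:2]2[N:8]=[N:4][CH:9]=[C:5]2COC(F)(F)F)cc1`.

What kind of step joins these partners? As drawn, from left to right, this step is a 1,3-dipolar cycloaddition of a diazo compound to an alkyne. The bonds C2-C5 and N4-C9 form. The product holds a five-membered ring, with C2 as its one saturated ring carbon.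

What would the groups lead a reader of the structures to picture? The forecaster reasoned that the para-methoxyphenyl group would make C2 more nucleophilic and lower the barrier. The forecaster judged that the ether on the propargylic carbon would activate the alkyne only weakly. It expected a stiff alkyne to give a somewhat higher barrier than an alkene would. The forecaster assumed that the aryl ring would add a small cost as C2 pyramidalized. The forecaster argued that trading two pi bonds for two sigma bonds should make the step strongly downhill. The forecaster thought that lost aryl conjugation at C2 would trim that release.

How high is the saddle point? Here the level is ωB97M-V/def2-TZVP//B3LYP-D3(BJ)/def2-SVP in the gas phase, energies are told in electronic energy and a barrier is measured from the separated molecules, save where something else is named. The calculation assigns the transition state a barrier of 12.8 kcal/mol above the separated molecules, in electronic energy at ωB97M-V/def2-TZVP//B3LYP-D3(BJ)/def2-SVP in the gas phase. The blind forecast of 13.0 kcal/mol for the barrier in electronic energy above the separated molecules at ωB97M-V/def2-TZVP//B3LYP-D3(BJ)/def2-SVP in the gas phase proved 0.2 kcal/mol too high, which counts as a hit.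

What does each further term do to that figure? The zero-point term brings a barrier of 13.8 kcal/mol above the separated molecules, in electronic energy with zero-point energy at ωB97M-V/def2-TZVP//B3LYP-D3(BJ)/def2-SVP in the gas phase. Enthalpy then brings a barrier of 13.4 kcal/mol above the separated molecules, in enthalpy at ωB97M-V/def2-TZVP//B3LYP-D3(BJ)/def2-SVP in the gas phase. The free energy of activation is the free-energy difference between the saddle point and the reactants, the quantity that enters the rate of a step. Its harmonic form brings a barrier of 27.1 kcal/mol above the separated molecules, in free energy (harmonic, 1 atm) at ωB97M-V/def2-TZVP//B3LYP-D3(BJ)/def2-SVP in the gas phase. The low-mode treatment gives a barrier of 28.3 kcal/mol above the separated molecules, in free energy (low modes after Grimme, 1 atm) at ωB97M-V/def2-TZVP//B3LYP-D3(BJ)/def2-SVP in the gas phase. The change of standard state gives a barrier of 25.2 kcal/mol above the separated molecules, in free energy (harmonic, 1 M) at ωB97M-V/def2-TZVP//B3LYP-D3(BJ)/def2-SVP in the gas phase and a barrier of 26.4 kcal/mol above the separated molecules, in free energy (low modes after Grimme, 1 M) at ωB97M-V/def2-TZVP//B3LYP-D3(BJ)/def2-SVP in the gas phase.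

Where does the count begin? The two partners also meet in a complex, the minimum at the reactant end of the path, and that minimum is a starting point of its own. Counted from there, the saddle point has a barrier of 20.8 kcal/mol above the complex of the two partners, in electronic energy at ωB97M-V/def2-TZVP//B3LYP-D3(BJ)/def2-SVP in the gas phase. The same start yields a barrier of 22.3 kcal/mol above the complex of the two partners, in free energy (low modes after Grimme, 1 M) at ωB97M-V/def2-TZVP//B3LYP-D3(BJ)/def2-SVP in the gas phase. Counted from the complex of the two partners the barrier in electronic energy at B3LYP-D3(BJ)/def2-SVP in the gas phase is 10.2 kcal/mol higher than counted from the separated molecules. Keep basis-set superposition in mind: with a double-zeta basis, partners that sit close use each other's basis functions, so the complex and the saddle point both come out a few kcal/mol too low relative to the separated molecules.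

Where does the step lead? The path ends with a -48.4 kcal/mol reaction energy between the minima at the two ends of the path, in electronic energy at ωB97M-V/def2-TZVP//B3LYP-D3(BJ)/def2-SVP in the gas phase. The same ends give a -43.0 kcal/mol reaction energy between the minima at the two ends of the path, in electronic energy at B3LYP-D3(BJ)/def2-SVP in the gas phase. The step also has a -56.4 kcal/mol reaction energy between the separate, relaxed molecules of the two sides, in electronic energy at ωB97M-V/def2-TZVP//B3LYP-D3(BJ)/def2-SVP in the gas phase. On the energy of the whole step, the blind forecast of -45.0 kcal/mol for the reaction energy in electronic energy between the separate, relaxed molecules of the two sides at ωB97M-V/def2-TZVP//B3LYP-D3(BJ)/def2-SVP in the gas phase proved 11.4 kcal/mol too high.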